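`[CH3:8][OH:4].COC[C:9](c1ccc(C(F)(F)F)cc1)=[O:3]>>[CH2:8]=[O:4].COC[C@@H:9](c1ccc(C(F)(F)F)cc1)[OH:3]`

`[CH3:8][OH:4].COC[C:9](c1cccc(C(F)(F)F)c1)=[O:3]>>[CH2:8]=[O:4].COC[C@@H:9](c1cccc(C(F)(F)F)c1)[OH:3]`

As drawn, from left to right, either reaction is an uncatalysed transfer of two hydrogens from an alcohol to a carbonyl group.

Same in both members: the hydrogens come from methanol, where C8 carries H8 and O4 carries H4. The other partner is a ketone with carbonyl carbon C9 and carbonyl oxygen O3. C9 also carries a methoxymethyl chain and a substituted phenyl ring, bonded directly through one ring carbon.

Bond changes, identical for both members: H8 moves from carbon to carbon, so H8-C8 breaks and H8-C9 forms. H4 moves from oxygen to oxygen, so O4-H4 breaks and H4-O3 forms. On the methanol side, C8-O4 rises to a double bond. On the ketone side, C9-O3 drops to a single bond.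

The one thing that differs is the group on C9, and within it only the place of the trifluoromethyl group on the ring. In the 4-(trifluoromethyl)phenyl member it is para to the ring carbon bonded to C9, three ring bonds away. In the 3-(trifluoromethyl)phenyl member it is meta, two ring bonds away. In both, the carbon that bears it is outside the reacting atoms and is bonded to none of them.

Products: formaldehyde from C8 and O4, plus a secondary alcohol. In that alcohol C9 carries the former H8, the O3-H4 hydroxyl group, the methoxymethyl chain and the ring. C9 is a stereocentre, drawn with one configuration.

Two barriers that lie 1.0 kcal/mol or less apart count as too close to call; for either member a barrier is the height above the separated molecules; the geometries come from the gas phase for both media; all barriers here are electronic energies from one level, B3LYP-D3(BJ)/def2-SVP.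

In the gas phase one finds a barrier of 23.6 kcal/mol for the 4-(trifluoromethyl)phenyl member and of 22.0 kcal/mol for the 3-(trifluoromethyl)phenyl member; the 3-(trifluoromethyl)phenyl member's is the lower by 1.6 kcal/mol.

The 4-(trifluoromethyl)phenyl member comes to a barrier of 25.6 kcal/mol in a conductor-like polarizable continuum model of acetonitrile, the 3-(trifluoromethyl)phenyl member to one of 24.7 kcal/mol; the gap, 0.9 kcal/mol, is too close to call.

From the gas phase to the conductor-like model of acetonitrile the 4-(trifluoromethyl)phenyl member's barrier moves by +2.0 kcal/mol and the 3-(trifluoromethyl)phenyl member's by +2.7 kcal/mol; the gap between the two, counted as the 3-(trifluoromethyl)phenyl member's barrier less the 4-(trifluoromethyl)phenyl member's, changes from -1.6 kcal/mol to -0.9 kcal/mol, by 0.7 kcal/mol.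

Across 250 counted pairs of 226 reactions in this class, a single barrier moves by a median of 2.4 kcal/mol, the gap of a pair by a median of 0.4 kcal/mol, signs left aside; eight of ten gaps stay within 0.9 kcal/mol; of the 136 pairs whose gap is called in the gas phase, the order in the conductor-like model of acetonitrile is the same in 111, the reverse in none and too close to call in 25; this pair is one of those counted.

When a further pair of the class is taken up, the gap in the conductor-like model of acetonitrile is estimated as the gap in the gas phase, plus or minus 0.9 kcal/mol in eight cases of ten; a single barrier is another matter: its median move, 2.4 kcal/mol, is at least twice the gap's, 0.4 kcal/mol; what is counted is what the change of medium does to a pair's gap, not the error of the continuum model.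

For this pair the gap's move is 0.7 kcal/mol: within the 0.9 kcal/mol that covers eight cases of ten; and the order that is called in the gas phase cannot be called in the conductor-like model of acetonitrile.

How often such an estimate holds was counted on some computed cases of the class; for further cases it may hold less often.

With the geometries unchanged, a better level, ωB97M-V/def2-TZVP, gives gas-phase barriers of 32.2 kcal/mol for the 4-(trifluoromethyl)phenyl member and 30.7 kcal/mol for the 3-(trifluoromethyl)phenyl member.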